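Look at what sits on the reacting atoms in `C[CH:3]1N[C:7]1(C=O)[CH3:4].[O:5]=[CH2:8]>>C[CH:3](N[C:7](C=O)=[CH2:4])[CH2:8][OH:5]`: C7 carries a formyl group and the methyl carbon C4, C3 carries a methyl group, and C3 and C7 are bonded to each other and to one nitrogen. A carbon-carbon bond forms, a hydrogen-oxygen bond forms, a carbon-carbon bond breaks, a carbon-hydrogen bond breaks, a carbon-carbon single bond becomes a double bond and a carbon-oxygen double bond becomes a single bond: this pattern the step shares with the other members of its class, steps that start from two molecules, all from a public data set, all recomputed alike. For the class it counts which bonds change and which of them share an atom, nothing else in the molecules; no member has more than 10 non-hydrogen atoms. What are you looking at here? One molecule is an aziridine, a three-membered ring of C3, nitrogen and C7, with a hydrogen on the nitrogen and a hydrogen on C3. The other is formaldehyde, with C8 double-bonded to O5 and two hydrogens on C8. Which ring bond is lost? C3-C7 breaks, and the ring opens to a chain through the nitrogen. What does C3 bond to now? C3-C8 forms, joining the formaldehyde carbon to the carbon that bears the methyl group. And where does H4 go? C4-H4 breaks on the methyl carbon, and O5-H4 forms on the formaldehyde oxygen. C7-C4 rises to a double bond, and C8-O5 drops to a single bond. At the saddle point the reacting atoms form a ring of six atoms. The product has a methylene end at C4, double-bonded to C7, and C3 now bears a hydroxymethyl group made of C8 and O5.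
On geometries from B3LYP-D3(BJ)/def2-SVP throughout: electronic energies in the gas phase, with barriers from the separated molecules. From B3LYP-D3(BJ)/def2-SVP to ωB97M-V/def2-TZVP this step's barrier goes from 46.3 kcal/mol to 57.2 kcal/mol: by +10.9 kcal/mol. The 48 steps of its class computed alike show +9.4 kcal/mol in the median for that change, eight of ten between +6.9 kcal/mol and +11.7 kcal/mol: this step lies inside that span. What carries over to a next step computed alike is the barrier at B3LYP-D3(BJ)/def2-SVP plus the class's median, with an allowance of 2.5 kcal/mol, as an estimate of the barrier at ωB97M-V/def2-TZVP: eight of ten or more of the counted steps lay inside. Taken as it is, this step's barrier at B3LYP-D3(BJ)/def2-SVP misses the one at ωB97M-V/def2-TZVP by 10.9 kcal/mol; the sum with the median, 55.7 kcal/mol, is 1.5 kcal/mol off, within the allowance. This step is one of the 48 steps counted.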